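Take the drawing before any number: `c1ccc2c(c1)N1O[C@H](C[N:5]3Cc4ccccc4C3)C[C@H]1c1c(cccc1)C2.C[CH2:6][Br:9]>>c12[C@@H]3C[C@@H](C[N+:5]4([CH2:6]C)Cc5c(cccc5)C4)ON3c3ccccc3Cc1cccc2.[Br-:9]`. N5 carries three carbon groups: two methylene groups that close a five-membered ring fused to a benzene ring, and a third methylene that joins a second five-membered ring containing a nitrogen-oxygen bond. C6 of the bromoethane carries a methyl group and Br9. In kind, the step is an SN2 attack on an alkyl halide by a tertiary amine. N5-C6 forms and C6-Br9 breaks; in the product N5 bears a formal positive charge and bromide stands apart as an anion.

What has to be known before anyone quotes "the barrier" of this step? Which kind of energy is meant? From which zero is the count made? How far does the figure move when either choice changes?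

Terms come before figures: energies are gas-phase electronic energy, measured from the isolated molecules, if nothing else is said. The origin of both geometries and energies is the neural network potential OrbMol v2. On these terms the step has a barrier that comes to 24.5 kcal/mol in electronic energy above the isolated molecules. The path began from a single initial conformer.

What does the count look like once vibrations enter? One term needs defining here: treating low modes after Grimme places each vibration's entropy between that of a harmonic oscillator and that of a free rotor, closer to the rotor the softer the vibration, while zero-point energy and enthalpy stay harmonic. The step then shows a barrier that comes to 39.2 kcal/mol in free energy (low modes treated after Grimme, 1 atm and 298 K) above the isolated molecules. As a shift, in free energy, the barrier from the isolated molecules stands 14.7 kcal/mol higher than in electronic energy.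

A sceptic also questions the zero. What if the two partners, held together in one minimum, serve as the reference? The same saddle point then shows a barrier that comes to 30.1 kcal/mol in electronic energy above the complex of both partners. How far apart do the two zeros lie? Counting from the two partners' complex instead of the separate molecules adds 5.6 kcal/mol to the electronic barrier. And in free energy, with that reference? There the step has a barrier that comes to 31.8 kcal/mol in free energy above the complex of the two partners. The potential imitates ωB97M-V with def2-TZVPD.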